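`CC1(C)[CH:4]=[CH:6][CH:5]=[CH:2]1.C1CC1[C:1](C1CC1)=[S:3]`

Two cyclopropyl groups sit on the thiocarbonyl carbon C1, and a ring carbon bearing two methyl groups stands next to both C4 and C2 in the reaction `CC1(C)[CH:4]=[CH:6][CH:5]=[CH:2]1.C1CC1[C:1](C1CC1)=[S:3]>>CC1(C)[C@H:4]2[CH:6]=[CH:5][C@@H:2]1[S:3][C:1]2(C1CC1)C1CC1`. As drawn, from left to right, this step is a hetero-Diels-Alder reaction of a diene with a thiocarbonyl compound. The diene `CC1(C)[CH:4]=[CH:6][CH:5]=[CH:2]1` is a cyclopentadiene, a five-membered carbocycle whose one saturated carbon is the dimethyl carbon. The remaining ring atoms are C4, C6, C5 and C2, in that order, each with one hydrogen; C4-C6 and C5-C2 are the double bonds, and C6-C5 is the single bond between them. The thiocarbonyl compound `[S:3]=[C:1](C1CC1)C1CC1` is a thioketone, whose double bond C1-S3 joins the carbon to a sulfur atom with no further substituent. On the product side, C4-C1 and C2-S3 are new bonds. No atom pair loses its bond entirely. C1-S3 drops to a single bond, C4-C6 drops to a single bond and C5-C2 drops to a single bond, while C6-C5 rises to a double bond. The product `CC1(C)[C@@H:2]2[CH:5]=[CH:6][C@H:4]1[C:1](C1CC1)(C1CC1)[S:3]2` is a bridged bicycle. A six-membered ring in it holds one sulfur atom and one carbon-carbon double bond, and the dimethyl carbon forms a one-atom bridge across that ring. C4 and C2 are the bridgeheads, each drawn with a defined configuration. C4 carries C6, C1, the dimethyl carbon and one hydrogen; C2 carries C5, S3, the dimethyl carbon and one hydrogen. C1 carries S3, C4 and the two cyclopropyl groups. The comparison is of electronic energies in the gas phase; one set of geometries, optimised at B3LYP-D3(BJ)/def2-SVP, serves both levels; by reaction energy is meant the difference between the separate, relaxed molecules of the two sides. This step's reaction energy reads -15.1 kcal/mol at B3LYP-D3(BJ)/def2-SVP and -7.7 kcal/mol at B3LYP-D3(BJ)/def2-TZVP; that is a shift of +7.4 kcal/mol. Over 160 counted steps of this class, the median shift is +5.4 kcal/mol, with eight of ten between +4.4 kcal/mol and +6.3 kcal/mol; among those counted, this step lies over that span. With a further step of this class in hand, the estimate of the reaction energy at B3LYP-D3(BJ)/def2-TZVP is the value at B3LYP-D3(BJ)/def2-SVP plus 5.4 kcal/mol, allowing 1.0 kcal/mol, as far as that span reaches from the median; the margin is on the shift between the two levels alone, not on how accurate either level is. This step by the rule: -15.1 kcal/mol plus 5.4 kcal/mol comes to -9.7 kcal/mol; at B3LYP-D3(BJ)/def2-TZVP the calculation gives -7.7 kcal/mol, 2.0 kcal/mol away, outside the margin; without the median shift the two values lie 7.4 kcal/mol apart. This step's reaction energy is better taken from ωB97M-V/def2-TZVP, which on the same geometries gives -18.0 kcal/mol.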